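Question: for the ring opening `C[C:5]1(O)C[O:9][CH2:3]1>>C[C@@H:5](O)C[O+:9]=[CH-:3]`, what does a forecast from the structures alone say about the barrier and the transition state, and what does the calculation give, item by item?

The forecaster could see the two drawn structures, the list of bonds that change, and the level and medium for which an answer was wanted. It could see no energy, no length and no bond order from the calculation. The reactant `C[C:5]1(O)C[O:9][CH2:3]1` is a four-membered ring that holds one oxygen atom. C5 carries a methyl group and a hydroxyl group. C3 is the ring carbon bonded to both C5 and O9, and it carries H3. In the step C5-C3 breaks, C3-H3 breaks and C5-H3 forms. The ring is therefore opened, and H3 moves from one carbon to its neighbour. The product `[CH-:3]=[O+:9]C[C@@H:5](C)O` is an open chain. In it C3 keeps a single hydrogen and is drawn with a negative formal charge, next to an O9 drawn with a positive one.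

The forecaster reasoned that a saturated, neutral ring is here turned into a charge-separated, carbene-like species. Such a product should lie very high above the ring, in the forecaster's view. It thought that opening the small ring would help. It also thought that the hydroxyl and methyl groups on C5 would help, as would the lone pair on O9. None of this was expected to change the outcome, so the barrier should be very high. From the large energy cost the forecaster inferred that the transition state would look like the product. It pictured the ring bond largely gone and H3 bridging the two carbons. H3 was expected to stand closer to C5 than to C3 at that point.

The geometry comes before the energy. In the optimised ring the calculation has C5-C3 at 1.55 Å at the reactant end of the path and C3-H3 at 1.10 Å. At the saddle point the three atoms C3, C5 and H3 form a ring, and the carbon-carbon distance in it appears as C5-C3 at 2.23 Å at the transition state. The new bond to hydrogen is found with C5-H3 at 1.36 Å. On this distance, the forecast of 1.35 Å for C5-H3 is 0.01 Å shorter than the calculated value and counts as a hit. The bond that H3 is leaving stands with C3-H3 at 1.29 Å. The forecast of 1.40 Å for C3-H3 is 0.11 Å longer than the calculated value and counts as a hit. The guess that H3 would stand closer to C5 does not hold, however: it stands closer to C3.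

How far has each bond come at this point? A convention is needed for that: by bond order is meant the Wiberg bond order in the IAO basis, by charge the IAO charge, at B3LYP-D3(BJ)/def2-SVP. For the ring bond, C5-C3 has covered 59% of the way to its product bond order at the transition state. For the two bonds to hydrogen, C5-H3 has covered 43% of the way to its product bond order, and C3-H3 has covered 45% of the way to its product bond order. The overall measure is that on average the three forming and breaking bonds stand at 49% of their change in bond order. As to where the saddle point lies between the two ends, the blind forecast that the transition state would be late does not hold: the transition state is central.

Now the energy, with its convention: barriers are counted from the minimum at the reactant end of the path; unless something else is named they are given in electronic energy, in the gas phase, at M06-2X/def2-TZVP//B3LYP-D3(BJ)/def2-SVP. The product end of the path is reached with a reaction energy of 50.7 kcal/mol in electronic energy between the minima at the two ends of the path at M06-2X/def2-TZVP//B3LYP-D3(BJ)/def2-SVP in the gas phase. The geometry level itself yields a barrier of 78.7 kcal/mol in electronic energy above the minimum at the reactant end of the path at B3LYP-D3(BJ)/def2-SVP in the gas phase. A second functional on the same geometries returns a barrier of 82.0 kcal/mol in electronic energy above the minimum at the reactant end of the path at ωB97M-V/def2-TZVP//B3LYP-D3(BJ)/def2-SVP in the gas phase. The reference value of this answer is a barrier of 82.4 kcal/mol in electronic energy above the minimum at the reactant end of the path at M06-2X/def2-TZVP//B3LYP-D3(BJ)/def2-SVP in the gas phase. Regarding the height of the climb, the blind forecast of 70.0 kcal/mol for the barrier in electronic energy above the minimum at the reactant end of the path at M06-2X/def2-TZVP//B3LYP-D3(BJ)/def2-SVP in the gas phase lies 12.4 kcal/mol under the calculated value.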